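`NS(=O)(=O)c1cc[c:3]([C:7]([N:2]2[C@H:1](c3ccc(Cl)cc3)c3cc(O)c(O)cc3C[CH2:6]2)=[O:5])[cH:4]c1`

The rings come first: a saturated nitrogen ring shares an edge with a benzene ring bearing neighbouring hydroxyl groups, a chlorophenyl ring hangs on C1 of the saturated ring, and another benzene ring, with a sulfonamide group opposite C3, reaches N2 through the carbonyl carbon C7. The compound, an aroyl tetrahydroisoquinoline, is drawn here: `NS(=O)(=O)c1cc[c:3]([C:7]([N:2]2[C@H:1](c3ccc(Cl)cc3)c3cc(O)c(O)cc3C[CH2:6]2)=[O:5])[cH:4]c1`. What happens here is a rotation about the bond from carbon to nitrogen of a tertiary amide. On the carbonyl side of C7-N2 stand O5 and the sulfonamide-bearing ring, attached at C3. On the nitrogen side stand C1, a stereocentre carrying the chlorophenyl group and the fused benzene ring, and C6, a ring methylene. The geometries and energies were obtained with a neural network potential named OrbMol v2. The drawing leaves several matters open. Which neighbour of N2 faces O5 at each end of the turn? How far does C7-N2 stretch on the way? Does nitrogen stay flat or fold into a pyramid? Does the aryl ring stay fixed while the amide turns? What does the passage cost, and do the two ends lie level?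

The answer begins with the ends of the turn. The side of O5 is held by C1 in the first minimum and by C6 in the second minimum. The torsion O5-C7-N2-C6 passes from about 175° in the first minimum to 62° in the transition structure and to about -10° in the second minimum, and the dihedral angle O5-C7-N2-C1 reads -66° in the transition state, against about -5° in the first minimum and about -160° in the second minimum. At the saddle point both groups on N2 lean toward O5, one on each face of the carbonyl plane. Attention then passes to the amide bond and its nitrogen. C7-N2 passes from 1.36 Å in the first minimum to 1.43 Å in the transition structure and to 1.36 Å in the second minimum. The angle sum at N2 is 360° in the first minimum, about 340° at the saddle and 354° in the second minimum. Beyond the nitrogen, the aryl ring takes part. The group joined through C3-C7 turns as well: at the saddle point the twist about C3-C7 (zero when flat) comes to about 5°; it is about 65° in the first minimum and about 80° in the second minimum. OrbMol v2 approximates ωB97M-V in def2-TZVPD. C7-O5 is 1.22 Å in the first minimum, 1.21 Å in the transition state and 1.22 Å in the second minimum, and C7-C3 keeps the value 1.50 Å from start to end. Barriers start from the starting form, as gas-phase electronic energy. The forward passage requires a climb of 14.8 kcal/mol to the saddle point. The path was traced from a single initial conformer. Counted from the start, the final form is 1.3 kcal/mol higher, and the second minimum faces a barrier of 13.5 kcal/mol for the way back. Just one of the two ways over the top was calculated.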